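`COC(=O)[C@]1(NC(C)=O)C[C@@H:6]2[CH:5]=[N:2][C@H:4]1[N:7]=[N:3]2`

We begin at the two bridgeheads of the left-hand structure, since everything happens there. C4 carries N7 of the azo bridge and the ring nitrogen N2, and its neighbour is the quaternary carbon with the methyl ester group and the acetamido group. C6 carries N3 of the same bridge, the imine carbon C5 and a methylene group. The drawn skeleton is bicyclic, and each of its rings counts six atoms. On the board the step reads `COC(=O)[C@]1(NC(C)=O)C[C@@H:6]2[CH:5]=[N:2][C@H:4]1[N:7]=[N:3]2>>COC(=O)[C@]1(NC(C)=O)C[CH:6]=[CH:5][N:2]=[CH:4]1.[N:3]#[N:7]`.

The step drawn here, read from left to right, is a retro-Diels-Alder loss of dinitrogen from the bridged adduct of an azine and an alkene or allene.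

C6-N3 and N7-C4 break, N3-N7 rises to a triple bond, and N3 and N7 leave as dinitrogen. In the six-membered ring that remains, C6-C5 rises to a double bond, C4-N2 rises to a double bond and N2-C5 drops to a single bond.

What should we make of the two breaking bonds before any number comes in? The forecaster reasoned that they were not equivalent. It reasoned that the lone pair of N2 would flow into C4 as N7-C4 stretched, whereas C6 would get only weaker help from the imine next to it. The forecaster expected N7-C4 to lengthen well ahead of C6-N3. The forecaster pictured C6-N3 breaking on the downhill slope, so the path would run in two stages. It expected a central transition state, with one bond largely broken and the other only beginning. The forecaster reasoned that the imine nitrogen should lower the cost of the first scission, and that heating would still be needed.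

Now we turn to the calculation. Here the level is B3LYP-D3(BJ)/def2-SVP in the gas phase, energies are told in electronic energy and a barrier is measured from the minimum at the reactant end of the path, save where something else is named. Bond orders are Wiberg bond orders in the IAO basis.

We put our fingers on C6-N3 and N7-C4 and walk along the path. 25% of the way along the stretch of the path in which the bonds change, the electronic energy at B3LYP-D3(BJ)/def2-SVP in the gas phase lies 7.2 kcal/mol above the minimum at the reactant end of the path; C6-N3 measures 1.82 Å (bond order 0.60), N7-C4 measures 1.80 Å (0.60).

Where does the transition state lie? The transition state is reached at 26% of the stretch of the path in which the bonds change. The blind forecast that the transition state would be central does not hold: the two breaking bonds have made 38% of their change in bond order at the transition state, on average: by that measure (under 40% early, over 60% late) it is early; where it lies on the way, in per cent of the stretch, is another measure.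

Do C6-N3 and N7-C4 change together or one after the other? The blind forecast that N7-C4 would change before C6-N3 along the path does not hold: along the path C6-N3 and N7-C4 change together. C6-N3 and N7-C4 are about equally far along at the transition state. C6-N3 is half changed at 33% of the stretch of the path in which the bonds change; N7-C4 is half changed at 34% of that stretch. For the shape of the path, the blind forecast that the path would run in two stages does not hold: along the path the bonds change in one stage.

How high is the climb? The calculation gives a barrier of 10.9 kcal/mol in electronic energy above the minimum at the reactant end of the path at ωB97M-V/def2-TZVP//B3LYP-D3(BJ)/def2-SVP in the gas phase. Beside it stands a barrier of 7.3 kcal/mol in electronic energy above the minimum at the reactant end of the path at B3LYP-D3(BJ)/def2-SVP in the gas phase. The blind forecast of 27.0 kcal/mol for the barrier in electronic energy above the minimum at the reactant end of the path at B3LYP-D3(BJ)/def2-SVP in the gas phase proved 19.7 kcal/mol too high.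

Past the saddle point we come back to the same two labels, C6-N3 and N7-C4. 75% of the way along the stretch of the path in which the bonds change, the electronic energy at B3LYP-D3(BJ)/def2-SVP in the gas phase lies 13.4 kcal/mol below the minimum at the reactant end of the path; C6-N3 measures 2.34 Å (bond order 0.10), N7-C4 measures 2.29 Å (0.11). From the point at 75% of that stretch the energy has 18.3 kcal/mol yet to fall to the minimum at the product end of the path. The step carries a reaction energy of -31.7 kcal/mol in electronic energy between the minima at the two ends of the path at B3LYP-D3(BJ)/def2-SVP in the gas phase.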